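`FC(F)(F)c1cccc([CH2:9][C:6][Cl:3])c1`

H9-C6 has to form and H9-C9 has to break in `FC(F)(F)c1cccc([CH2:9][C:6][Cl:3])c1>>FC(F)(F)c1cccc(/[CH:9]=[CH:6]\[Cl:3])c1`. As drawn, from left to right, this step is a 1,2-shift of hydrogen in a singlet carbene. The two sides are isomers, with the same atoms on the left and on the right. On the left stands the carbene. Its carbene carbon, C6, has two drawn bonds, one to Cl3 and one to C9. C9 is a methylene carbon with four neighbours: C6, H9, a second hydrogen and a carbon of the six-membered benzene ring. That ring carries a trifluoromethyl group at the position meta to C9. On the right stands an alkene with a chlorine on one of its two carbons. H9 passes from C9 to C6, where H9-C6 is a new bond and H9-C9 is lost. C9-C6 rises to a double bond. C6 now has three partners: C9, Cl3 and the former H9. C9 also has three: C6, the ring carbon and its remaining hydrogen. The drawing fixes the double bond as cis: Cl3 and the ring lie on the same side of C9-C6, and H9 lies on the side of the hydrogen on C9. The comparison is of electronic energies in the gas phase; reaction energies are differences between the reactant and the product, each at its lowest located minimum; one set of geometries, optimised at B3LYP-D3(BJ)/def2-SVP, serves both levels. At B3LYP-D3(BJ)/def2-SVP this step's reaction energy is -64.4 kcal/mol; at B3LYP-D3(BJ)/def2-TZVP it is -62.1 kcal/mol; that is a shift of +2.3 kcal/mol. Over 117 counted steps of this class, the median shift is +1.5 kcal/mol, with eight of ten between +0.7 kcal/mol and +2.2 kcal/mol; this step, one of those counted, lies over that span. For a further step in this class, the class's rule gives that step's reaction energy at B3LYP-D3(BJ)/def2-TZVP as the one at B3LYP-D3(BJ)/def2-SVP plus 1.5 kcal/mol, usually to within 0.8 kcal/mol, that span's farthest reach from its median; it is the shift's spread that the margin measures: how near either level comes to the true value is another matter. Applied to this step, the rule turns -64.4 kcal/mol into -62.9 kcal/mol (plus 1.5 kcal/mol); the calculation at B3LYP-D3(BJ)/def2-TZVP has -62.1 kcal/mol; the two values lie 0.8 kcal/mol apart, inside the margin; since the margin is the span's longer side, a step beyond the end nearer the median can still lie inside it.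

How often such an estimate holds was counted on some computed cases of the class; for further cases it may hold less often.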